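A: Begin with what the forecaster could see, and what it could not. It had the two drawn structures, the list of bonds that change, the level and the medium. It had no number from any calculation.

B: Then give me the structures as drawn.

A: The reactant is `C=[CH:5][C:2](N)(O)[CH:3]=[C:4]=N`, the product `[H]/N=[C:4]([CH:5]=C)/[CH:3]=[C:2](/N)O`. In the reactant C2 bears an amino group, a hydroxy group, the vinyl carbon C5 and C3. C3 is doubly bonded to C4, and C4 is doubly bonded to nitrogen.

B: And the changes between the two pictures?

A: C2-C5 breaks. C4-C5 forms. C4-C3 drops to a single bond, and C2-C3 rises to a double bond. The reacting atoms C2, C3, C4 and C5 make a ring of four atoms at the transition state.

B: How did the forecaster argue toward a barrier?

A: The forecaster reasoned that C2 would take on cationic character as its bond to C5 stretches. It reasoned that the amino and hydroxy groups would stabilise that character. The forecaster pictured the other end as taking up the electron pair over C3, C4 and nitrogen. The forecaster concluded that such polarisation should keep the barrier under that of an unassisted shift of a saturated carbon. It thought that the vinyl group's own pi system could help while it bridges.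

B: And the position of the transition state?

A: The forecaster thought that the product would be the more conjugated side, so it expected energy to be released. The forecaster argued that this should pull the transition state toward the reactant side, but it thought that the need to make the new bond would balance this. The committed guess was that it would be central. For the lengths, the forecaster expected the forming bond to be the longer of the two.

B: Now the calculation, geometry before energy. Where does C5 stand between its two partners?

A: The saddle point shows C2-C5 at 2.02 Å and C4-C5 at 1.86 Å at the transition state. The forecaster's guess that the forming bond would be the longer does not hold.

B: What is meant by bond order and charge here?

A: A word on definitions: the bond orders are of Wiberg's kind, in the IAO basis and the charges are IAO charges, at B3LYP-D3(BJ)/def2-SVP on the data set's geometries. The calculation gives a C2-C5 bond order of 0.43 at the transition state and a C4-C5 bond order of 0.52. On each bond's share of its change: C2-C5 has made 56% of its change in bond order, and C4-C5 has made 49% of its change in bond order. For the pair, on average the two forming and breaking bonds stand at 52% of their change in bond order.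

B: The other two bonds of the ring?

A: The calculation gives a C4-C3 bond order of 1.54 and a C2-C3 bond order of 1.04.

B: The forecaster spoke of polarisation. What charges are there?

A: The calculation puts 0.41 e on C2, 0.21 e on C4 and -0.25 e on C5.

B: Then the energies. Under which convention?

A: For everything that comes next, energies are given in electronic energy at B3LYP-D3/TZVP in the gas phase, unless something else is named, and a barrier is counted from the reactant as the data set optimised it on its own. The saddle point and the energies, at B3LYP-D3/TZVP, come from the RGD1 data set, which assigned the saddle point to this reaction with a trained classifier and reports no path followed from it at a DFT level; ours, on the data set's geometries, are the bond orders and charges, at B3LYP-D3(BJ)/def2-SVP. The data set lists this step in the opposite direction: the side told here as the reactant is the one that it lists as the product, and the barrier told here is counted from the data set's own energies of the saddle point and of that side.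

B: How high is the barrier?

A: The calculation gives a barrier of 50.6 kcal/mol in electronic energy at B3LYP-D3/TZVP in the gas phase (above the reactant as the data set optimised it on its own).

B: And the balance between the two sides?

A: The calculation gives a -20.4 kcal/mol reaction energy in electronic energy at B3LYP-D3/TZVP in the gas phase (between the molecules of the two sides, each as the data set optimised it on its own). For the way back it gives a reverse barrier in electronic energy at B3LYP-D3/TZVP in the gas phase (above the product as the data set optimised it on its own) that comes to 71.0 kcal/mol.

B: Item by item, then. The barrier?

A: On the barrier: the blind forecast of 30.0 kcal/mol for the barrier in electronic energy at B3LYP-D3/TZVP in the gas phase (above the reactant as the data set optimised it on its own) lies 20.6 kcal/mol under the calculated value.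

B: The position of the saddle point?

A: On the position: the blind forecast that the transition state would be central holds: the saddle point is central.

B: The breaking bond?

A: On C2-C5: the blind forecast of 2.15 Å for C2-C5 at the transition state is 0.13 Å longer than the calculated value and counts as a hit.

B: And the forming bond?

A: On C4-C5: the forecast of 2.25 Å for C4-C5 is 0.39 Å longer than the calculated value.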